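I start with the drawing: `COC(OC)[C:4]#[N+:2][S-:3].C[C:9]#[C:5]C(F)F>>COC(OC)[c:4]1[n:2][s:3][c:9](C)[c:5]1C(F)F`. I read the left partner from its carbon end. C4 carries a carbon with two methoxy groups and a hydrogen on it. C4 is triple-bonded to N2, and N2 is bonded to S3. N2 bears the formal plus charge and S3 the formal minus charge. Now the alkyne. C9 carries a methyl group. C5 carries a difluoromethyl group.

Next I match the ends. C4 meets C5, the carbon with the difluoromethyl group. S3 meets C9, the carbon with the methyl group. Two new bonds, then: C4-C5 forms and S3-C9 forms. The product has a five-membered ring, running C4, N2, S3, C9, C5. The dimethoxy carbon stays on C4 in that ring, the methyl group on C9 and the difluoromethyl group on C5.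

The step drawn here, read from left to right, is a 1,3-dipolar cycloaddition of a nitrile sulfide to an alkyne.

Now the energy. The saddle point and the minima on both sides were optimised at B3LYP-D3(BJ)/def2-SVP. Every other level here is a single point on those geometries. I have three questions. How high is the barrier at the geometry's own level? How far does it differ from level to level? What does each level give for the reaction energy?

I fix the convention now: unless the sentence names something else, read every energy as electronic energy at B3LYP-D3(BJ)/def2-SVP in the gas phase and every barrier as measured from the complex of the two partners.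

I begin at the home level, with a barrier of 12.1 kcal/mol at B3LYP-D3(BJ)/def2-SVP in the gas phase, in electronic energy, above the complex of the two partners. The path as a whole comes with a -75.7 kcal/mol reaction energy at B3LYP-D3(BJ)/def2-SVP in the gas phase, in electronic energy, between the minima at the two ends of the path.

I turn to the smaller name on the list, B3LYP-D3(BJ)/6-31G(d), a change of basis set. Here the calculation gives a barrier of 11.9 kcal/mol at B3LYP-D3(BJ)/6-31G(d)//B3LYP-D3(BJ)/def2-SVP in the gas phase, in electronic energy, above the complex of the two partners. For the two ends of the path I write down a -76.1 kcal/mol reaction energy at B3LYP-D3(BJ)/6-31G(d)//B3LYP-D3(BJ)/def2-SVP in the gas phase, in electronic energy, between the minima at the two ends of the path. Going from B3LYP-D3(BJ)/def2-SVP to B3LYP-D3(BJ)/6-31G(d)//B3LYP-D3(BJ)/def2-SVP, in electronic energy in the gas phase, moves the barrier, counted from the complex of the two partners, by 0.2 kcal/mol: the two values count as about the same.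

I change the name of the method now and take PBE0-D3(BJ)/def2-TZVP. This single point has a barrier of 12.2 kcal/mol at PBE0-D3(BJ)/def2-TZVP//B3LYP-D3(BJ)/def2-SVP in the gas phase, in electronic energy, above the complex of the two partners. Beside it I put a -86.1 kcal/mol reaction energy at PBE0-D3(BJ)/def2-TZVP//B3LYP-D3(BJ)/def2-SVP in the gas phase, in electronic energy, between the minima at the two ends of the path. Going from B3LYP-D3(BJ)/def2-SVP to PBE0-D3(BJ)/def2-TZVP//B3LYP-D3(BJ)/def2-SVP, in electronic energy in the gas phase, moves the barrier, counted from the complex of the two partners, by 0.1 kcal/mol: the two values count as about the same.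

One method remains, with two basis sets. I take ωB97X-D/6-311+G(d,p) next. The calculation has a barrier of 15.9 kcal/mol at ωB97X-D/6-311+G(d,p)//B3LYP-D3(BJ)/def2-SVP in the gas phase, in electronic energy, above the complex of the two partners. With it goes a -79.3 kcal/mol reaction energy at ωB97X-D/6-311+G(d,p)//B3LYP-D3(BJ)/def2-SVP in the gas phase, in electronic energy, between the minima at the two ends of the path. Going from B3LYP-D3(BJ)/def2-SVP to ωB97X-D/6-311+G(d,p)//B3LYP-D3(BJ)/def2-SVP, in electronic energy in the gas phase, raises the barrier, counted from the complex of the two partners, by 3.8 kcal/mol.

The final level is ωB97X-D/def2-TZVP. On the same structures I find a barrier of 16.5 kcal/mol at ωB97X-D/def2-TZVP//B3LYP-D3(BJ)/def2-SVP in the gas phase, in electronic energy, above the complex of the two partners. I note a -81.1 kcal/mol reaction energy at ωB97X-D/def2-TZVP//B3LYP-D3(BJ)/def2-SVP in the gas phase, in electronic energy, between the minima at the two ends of the path. Going from B3LYP-D3(BJ)/def2-SVP to ωB97X-D/def2-TZVP//B3LYP-D3(BJ)/def2-SVP, in electronic energy in the gas phase, raises the barrier, counted from the complex of the two partners, by 4.4 kcal/mol.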